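`CC[C@@]1(C)C[C@:1]2(C)[N:5]=[CH:9][C@H:8]1[N:3]=[N:2]2`

A: Two bonds have to break, C1-N2 and N3-C8, and no new bond joins two atoms that were apart. Everything else is a change of order. N2-N3 rises to a triple bond, and this pair of nitrogens leaves as `N#N`. C1-N5 rises to a double bond, C8-C9 rises to a double bond, and C9-N5 drops to a single bond.

B: So the drawn double bond of the ring is replaced by two others?

A: Yes. In the reactant one double bond joins N5 and C9, beside the one in the bridge. In the product there is one between C1 and N5 and one between C8 and C9.

B: And what stays behind once the bridge has gone?

A: The bridge of two nitrogens spans C1 and C8 in `CC[C@@]1(C)C[C@:1]2(C)[N:5]=[CH:9][C@H:8]1[N:3]=[N:2]2`. What remains is a six-membered ring, `CC[C@]1(C)[CH:8]=[CH:9][N:5]=[C:1](C)C1`. It keeps the methyl group on C1, and the ethyl and methyl groups stay together on the ring carbon next to C8.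

B: Then two things are open. How high is the saddle point between those structures? And does that height stay one number when we change the kind of energy we count?

A: We need a convention to begin. Unless something else is named, an energy here is an electronic energy at ωB97M-V/def2-TZVP on geometries from B3LYP-D3(BJ)/def2-SVP in the gas phase, and a barrier is counted from the reactant at its lowest located minimum. The step then has a barrier of 11.5 kcal/mol in electronic energy above the reactant at its lowest located minimum at ωB97M-V/def2-TZVP//B3LYP-D3(BJ)/def2-SVP in the gas phase.

B: That is the bare electronic energy. Same saddle point and same reactant from here on, with only the kind of energy varied?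

A: Yes, and zero-point energy comes next. Zero-point energy is the energy of vibration that a molecule retains even in its lowest vibrational state.

B: Where does the step stand once that is included?

A: It has a barrier of 9.6 kcal/mol in electronic energy with zero-point energy above the reactant at its lowest located minimum at ωB97M-V/def2-TZVP//B3LYP-D3(BJ)/def2-SVP in the gas phase. Counted as a shift, going from electronic energy to electronic energy with zero-point energy at B3LYP-D3(BJ)/def2-SVP in the gas phase lowers the barrier, counted from the reactant at its lowest located minimum, by 1.9 kcal/mol.

B: And with enthalpy?

A: In enthalpy the step has a barrier of 9.9 kcal/mol in enthalpy above the reactant at its lowest located minimum at ωB97M-V/def2-TZVP//B3LYP-D3(BJ)/def2-SVP in the gas phase.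

B: Free energy?

A: The harmonic treatment yields a barrier of 9.5 kcal/mol in free energy (harmonic, 1 atm) above the reactant at its lowest located minimum at ωB97M-V/def2-TZVP//B3LYP-D3(BJ)/def2-SVP in the gas phase.

B: What about the low modes?

A: Treated after Grimme, they yield a barrier of 9.3 kcal/mol in free energy (low modes after Grimme, 1 atm) above the reactant at its lowest located minimum at ωB97M-V/def2-TZVP//B3LYP-D3(BJ)/def2-SVP in the gas phase.

B: That leaves the standard state.

A: For the other standard state, the harmonic treatment yields a barrier of 9.5 kcal/mol in free energy (harmonic, 1 M) above the reactant at its lowest located minimum at ωB97M-V/def2-TZVP//B3LYP-D3(BJ)/def2-SVP in the gas phase. The treatment after Grimme yields a barrier of 9.3 kcal/mol in free energy (low modes after Grimme, 1 M) above the reactant at its lowest located minimum at ωB97M-V/def2-TZVP//B3LYP-D3(BJ)/def2-SVP in the gas phase.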